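`CC(=O)OC[C:3]1=[CH:1][C@H:8](C)[S:5](=O)(=O)[CH2:6]1>>CC(=O)OC[C:3](/[CH:1]=[CH:8]/C)=[CH2:6].O=[S:5]=O`

`CC(C)[C:3]1=[CH:1][C@H:8](C)[S:5](=O)(=O)[CH2:6]1>>CC(C)[C:3](/[CH:1]=[CH:8]/C)=[CH2:6].O=[S:5]=O`

Each of the two reactions drawn here, read from left to right, is a cheletropic loss of sulfur dioxide from a 3-sulfolene to a diene.

Common to both, the acetoxymethyl member and the isopropyl member each start from a five-membered ring of four carbons and one sulfur, with two oxygens on the sulfur. Going round the ring, S5 is bonded to C6, a methylene carbon, and to C8, a stereocentre drawn alike in both members, which carries a methyl group and a hydrogen. C8 is joined to C1, C1 is double-bonded to C3, and C3 closes the ring through its bond to C6. In both reactions C8-S5 and C6-S5 break in the same step, and S5 leaves with its two oxygens as sulfur dioxide. C8-C1 rises to a double bond, C3-C6 rises to a double bond, and C1-C3 drops to a single bond. The other product is an open-chain diene with the methyl group on its C8 end and a methylene at its C6 end. The one group that differs sits on C3: the acetoxymethyl member has a methylene carrying an acetate ester through oxygen, and the isopropyl member has a carbon carrying two methyl groups. C3 belongs to neither breaking bond; it is the direct neighbour of C6, which gives up its bond to S5.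

A barrier means, for both members, the height above the reactant at its lowest located minimum; both levels are asked on one set of geometries, optimised at B3LYP-D3(BJ)/def2-SVP; a gap is called only where it is larger than 1.0 kcal/mol; the barriers are told in electronic energy, in the gas phase.

At B3LYP-D3(BJ)/def2-SVP the barrier is 16.2 kcal/mol for the acetoxymethyl member and 19.5 kcal/mol for the isopropyl member, a gap of 3.3 kcal/mol with the acetoxymethyl member as the lower.

The acetoxymethyl member's barrier stands at 30.7 kcal/mol and the isopropyl member's at 33.6 kcal/mol at ωB97M-V/def2-TZVP: the two lie 2.9 kcal/mol apart, and the acetoxymethyl member has the lower barrier.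

Going from B3LYP-D3(BJ)/def2-SVP to ωB97M-V/def2-TZVP, the barrier of the acetoxymethyl member moves by +14.5 kcal/mol, that of the isopropyl member by +14.1 kcal/mol; the gap, the isopropyl member's barrier less the acetoxymethyl member's, goes from +3.3 kcal/mol to +2.9 kcal/mol: a move of 0.4 kcal/mol.

For the 397 pairs counted in this class, which 293 reactions make up, the sizes of the moves have these medians: 13.9 kcal/mol for a barrier, 0.6 kcal/mol for a gap; for eight of ten gaps the move is 1.1 kcal/mol or less; of the 225 pairs whose gap is called at B3LYP-D3(BJ)/def2-SVP, the order is kept at ωB97M-V/def2-TZVP by 188, turned round by none and too close to call for 37; the count holds this pair too.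

Where a further pair of the class comes in, take the gap at B3LYP-D3(BJ)/def2-SVP as the estimate of the gap at ωB97M-V/def2-TZVP, usually to within 1.1 kcal/mol; the barriers themselves move at least twice as far: 13.9 kcal/mol in the median against 0.6 kcal/mol; the 1.1 kcal/mol comes from the spread of the gaps' moves and holds nothing of the error of either level.

Worked on this pair: a move of 0.4 kcal/mol, within the 1.1 kcal/mol that eight of ten keep; the pair's order holds: the acetoxymethyl member has the lower barrier at B3LYP-D3(BJ)/def2-SVP and at ωB97M-V/def2-TZVP.

How often such an estimate holds was counted on some computed cases of the class; for further cases it may hold less often.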